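If a cyano group replaces the propyl group on the very carbon that receives the moving hydrogen, what happens to the barrier of the hydrogen shift?

A synthetic chemist starts by tracking the atoms on the drawing, so here is the propyl member with its reacting atoms labelled: `CCC[C:8]#[N+:1][CH-:7][C:4]1=[C:5]([CH3:9])CCC1>>CCC/[CH:8]=[N:1]/[CH:7]=[C:4]1/CCC[C:5]1=[CH2:9]`. The cyano member starts from `N#C[C:8]#[N+:1][CH-:7][C:4]1=[C:5]([CH3:9])CCC1` and runs the same way. Both molecules are built on a five-membered ring. C5 in that ring carries a methyl group, whose carbon is C9. C4, its neighbour in the ring, carries a chain that runs through C7 and N1 to C8. The drawing puts a formal negative charge on C7 and a formal positive charge on N1.

H9 leaves C9 and lands on C8: H9-C9 breaks and H9-C8 forms. In the same step, C9-C5 rises to a double bond, C4-C7 rises to a double bond, C5-C4 drops to a single bond, and N1-C8 drops from a triple to a double bond.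

The one change between the members sits on C8, an atom that gains a bond in this step. The group is attached directly to the receiving end of the shift. That leaves four plain questions. How high is the barrier with each group? How far has each bond come at the transition state? What charge sits on C8 there? Where does each member end up?

Take the barrier. The level is ωB97M-V/def2-TZVP//B3LYP-D3(BJ)/def2-SVP in the gas phase, the energies are given in electronic energy and a barrier is counted from the reactant at its lowest located minimum, unless something else is named. For the exchange of the two groups, going from the propyl member to the cyano member raises the barrier in electronic energy above the reactant at its lowest located minimum at ωB97M-V/def2-TZVP//B3LYP-D3(BJ)/def2-SVP in the gas phase by 2.5 kcal/mol, from 17.0 kcal/mol to 19.5 kcal/mol.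

Now the transition states. The charges are IAO charges and the bond orders are of Wiberg's kind, in the IAO basis, at B3LYP-D3(BJ)/def2-SVP. Along the path, the transition state is central in both members.

The group stands on C8, and the bond to look at is H9-C8, then H9-C9. Which of the two has come further in each member? At the transition state of the propyl member, H9-C9 and H9-C8 are about equally far along, and H9-C9 and H9-C8 are about equally far along at the transition state of the cyano member. Setting the members side by side, the two members are about the same in the share of its change in bond order that H9-C8 has made, the share of its change in bond order that H9-C9 has made, the charge on H9 and the charge on C9, all at the transition state.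

Next comes the carbon that carries the group. The charge on C8 at the transition state of the propyl member, 0.01 e, is more positive than that at the transition state of the cyano member, -0.03 e.

Each product has C9 as a methylene end on C5 and has the former H9 on C8. Between the two ends of the step, the reaction energy in electronic energy between the reactant and the product, each at its lowest located minimum at ωB97M-V/def2-TZVP//B3LYP-D3(BJ)/def2-SVP in the gas phase for the propyl member, -23.8 kcal/mol, is lower than that for the cyano member, -21.4 kcal/mol.

The two barriers come up once more: the barrier in electronic energy above the reactant at its lowest located minimum at B3LYP-D3(BJ)/def2-SVP in the gas phase for the cyano member, 16.6 kcal/mol, is higher than that for the propyl member, 14.1 kcal/mol.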